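`[CH2:3]=[NH+:9][CH2-:4].CCC[CH:5]=[CH2:8]`

The question is how the group on C5 alters the barrier of the cycloaddition of the dipole `[CH2:3]=[NH+:9][CH2-:4]` to a terminal alkene, and which other quantity goes along with that barrier.

C5 is the alkene carbon that bears the group, and its partner C8 is a bare methylene end. The dipole carries two methylene ends, C3 and C4, on either side of N9, which bears one hydrogen; N9 is drawn with a positive charge and C4 with a negative one. The propyl member shows the whole change: `[CH2:3]=[NH+:9][CH2-:4].CCC[CH:5]=[CH2:8]>>CCC[C@H:5]1[CH2:4][NH:9][CH2:3][CH2:8]1`. In every member two bonds form, C3-C8 and C4-C5, and a five-membered ring closes that holds N9 and four carbons. C3-N9 and C8-C5 each drop to a single bond.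

Only the group on C5 differs, and it sits directly on a reacting atom. The propyl member `[CH2:8]=[CH:5]CCC` has an unbranched chain of three carbons on C5. The acetyl(methyl)amino member `[CH2:8]=[CH:5]N(C)C(C)=O` puts a nitrogen on C5, and that nitrogen bears a methyl and an acetyl group. The methoxycarbonyloxy member `[CH2:8]=[CH:5]OC(=O)OC` puts an oxygen on C5, and that oxygen leads to a carbonyl carbon with a methoxy group on it. The isobutyl member `[CH2:8]=[CH:5]CC(C)C` again has a chain joined through a methylene carbon, with its branch on the next carbon along. Two groups reach C5 through carbon and two through an atom with a lone pair, and in those two that atom also carries a carbonyl carbon.

The forecaster reasoned that the dipole would be rich in electrons, and that a barrier should be lower for an alkene not enriched further and for a group able to attract the dipole. The forecaster thought that the two alkyl groups would offer only weak donation, and that a branch would cost extra next to the forming C4-C5 bond. Isobutyl should come highest, with propyl just below it. The forecaster argued that the acetyl carbonyl would share the lone pair of its nitrogen and leave the alkene only mildly enriched, and that the carbonyl oxygen would strongly attract the hydrogen on N9. That member should have the lowest barrier. The methoxycarbonyloxy group should leave its alkene near neutral. Its carbonyl should attract that hydrogen less strongly than an amide carbonyl would, which would put this member second.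

Now to the calculation. The setting, unless another is named: electronic energy, ωB97M-V/def2-TZVP//B3LYP-D3(BJ)/def2-SVP, the gas phase, with a barrier measured from the separated molecules. The blind forecast that the barriers would rise in the order the acetyl(methyl)amino member, the methoxycarbonyloxy member, the propyl member and the isobutyl member does not hold: in rising order of the barrier in electronic energy above the separated molecules at ωB97M-V/def2-TZVP//B3LYP-D3(BJ)/def2-SVP in the gas phase: the methoxycarbonyloxy member, -0.1 kcal/mol; the isobutyl member, 1.1 kcal/mol, and the propyl member, 1.2 kcal/mol, about the same; the acetyl(methyl)amino member, 2.9 kcal/mol. The calculation finds a range of 3.0 kcal/mol between the lowest and the highest value of the barrier in electronic energy above the separated molecules at ωB97M-V/def2-TZVP//B3LYP-D3(BJ)/def2-SVP in the gas phase in the series. Beside that stands a range of 3.7 kcal/mol between the lowest and the highest value of the barrier in electronic energy above the separated molecules at B3LYP-D3(BJ)/def2-SVP in the gas phase in the series.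

Next come the transition states themselves. By bond order is meant the Wiberg bond order in the IAO basis, by charge the IAO charge, at B3LYP-D3(BJ)/def2-SVP. The transition state is early in all four members. The new bonds can be read one at a time. In rising order of the length of C3-C8 at the transition state: the acetyl(methyl)amino member, 2.44 Å; the isobutyl member, 2.51 Å, and the propyl member, 2.51 Å, and the methoxycarbonyloxy member, 2.52 Å, about the same. For the second new bond, in rising order of the length of C4-C5 at the transition state: the isobutyl member, 2.48 Å, and the methoxycarbonyloxy member, 2.48 Å, and the propyl member, 2.48 Å, about the same; the acetyl(methyl)amino member, 2.52 Å. Set against each other inside one member, C3-C8 at the transition state of the acetyl(methyl)amino member, 2.44 Å, is shorter than C4-C5, 2.52 Å. C4-C5 at the transition state of the methoxycarbonyloxy member, 2.48 Å, is shorter than C3-C8, 2.52 Å. By bond order, at the transition state of the acetyl(methyl)amino member, C3-C8 and C4-C5 are about equally far along, and at the transition state of the methoxycarbonyloxy member, C4-C5 and C3-C8 are about equally far along.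

The charge on the substituted carbon comes next. In the calculation, in rising order of the charge on C5 at the transition state: the isobutyl member, -0.15 e, and the propyl member, -0.15 e, about the same; the acetyl(methyl)amino member, -0.10 e; the methoxycarbonyloxy member, 0.01 e. Does the charge on C5 go along with the barrier here? Among the four members, in three of the five pairs that differ in both, the lower barrier in electronic energy above the separated molecules at ωB97M-V/def2-TZVP//B3LYP-D3(BJ)/def2-SVP in the gas phase goes with the more positive charge on C5 at the transition state, in the other two with the more negative: the two do not go one way together.

The last quantity is the reaction energy. In rising order of the reaction energy in electronic energy between the separate, relaxed molecules of the two sides at ωB97M-V/def2-TZVP//B3LYP-D3(BJ)/def2-SVP in the gas phase: the methoxycarbonyloxy member, -74.3 kcal/mol; the propyl member, -72.4 kcal/mol, and the isobutyl member, -72.0 kcal/mol, about the same; the acetyl(methyl)amino member, -68.7 kcal/mol. Does the reaction energy go along with the barrier here? Among the four members, in every pair that differs in both, the lower barrier in electronic energy above the separated molecules at ωB97M-V/def2-TZVP//B3LYP-D3(BJ)/def2-SVP in the gas phase goes with the lower reaction energy between the separate, relaxed molecules of the two sides.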